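`CC(C)c1cc[c:9]([N:1]=[N+:2]=[N-:7])[n:5]c1`

N5-N7 is the one new bond to make, and nothing has to be broken: the ring nitrogen N5 closes onto N7, the end nitrogen of the azide group, and in the same step C9-N1 gains double-bond character and N1-N2 and N2-N7 come down in bond order. With its labels, the whole step is written `CC(C)c1cc[c:9]([N:1]=[N+:2]=[N-:7])[n:5]c1>>CC(C)c1cc[c:9]2[n:1][n:2][n:7][n:5]2c1`.

The starting material is `CC(C)c1cc[c:9]([N:1]=[N+:2]=[N-:7])[n:5]c1`, a pyridine ring with two substituents. The ring has six atoms, five carbons and one nitrogen, and that nitrogen is N5. Directly bonded to N5 stands the ring carbon C9, and C9 carries the azide group. This group is a chain of three nitrogens: N1 sits on C9, N2 stands in the middle with a formal plus charge, and N7 stands at the free end with a formal minus charge. The second substituent is an isopropyl group. It sits on a ring carbon that is separated from N5 by one ring carbon bearing hydrogen, and from C9 by two more of these. None of the reacting atoms carries it, and it is bonded to neither neighbour of the azide-bearing carbon.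

The product is `CC(C)c1cc[c:9]2[n:1][n:2][n:7][n:5]2c1`, and it has two fused rings. The new ring has five atoms: C9, N1, N2, N7 and N5, which makes one carbon and four nitrogens. It shares C9 and N5 with the six-membered ring. The three nitrogens of the side chain have all become ring atoms, and the drawing carries no formal charges any more. The isopropyl group stays on its carbon in the six-membered ring, with the same ring carbon bearing hydrogen between it and N5. One molecule goes in and one comes out, made of the same atoms.

As drawn, this reaction is an azide-tetrazole ring closure; a card of that class is counted over 53 such reactions that we have computed ourselves, each with a path that joins its two ends; all of them start from a 2-azidopyridine with a group at position 5. Energies are electronic energies at ωB97M-V/def2-TZVP//B3LYP-D3(BJ)/def2-SVP in the gas phase; a barrier counts from the minimum at the reactant end of the path. On the card the middle eight tenths of the barriers run from 19.9 kcal/mol to 20.5 kcal/mol, around a median of 20.2 kcal/mol. The card's test on itself: each member is left out in turn and given the median of the others; the mean absolute error is 0.2 kcal/mol, and 100% of the estimates lie within two kcal/mol. Left out in its turn, this reaction is given 20.2 kcal/mol. Its calculated barrier is 19.8 kcal/mol. This barrier lies at the lower edge of the span in which eight of ten of the card's barriers lie. At 0.4 kcal/mol too high, the estimate's miss is about as large as the card's mean error of 0.2 kcal/mol. At the saddle point, for N5-N7 the card's middle eight tenths run from 1.97 Å to 1.98 Å, the card's estimate is 1.98 Å, the calculated length 1.99 Å. By how far its bonds have changed, this is an early transition state.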